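`C[C:3](=O)[O:9]/[CH:2]=[N:6]/c1ccc([N+](=O)[O-])cc1`

One bond has to be made, N6-C3, and one has to be broken, O9-C3, in the step drawn as `C[C:3](=O)[O:9]/[CH:2]=[N:6]/c1ccc([N+](=O)[O-])cc1>>C[C:3](=O)[N:6](c1ccc([N+](=O)[O-])cc1)[CH:2]=[O:9]`. As drawn, from left to right, this step is a Mumm rearrangement. One molecule stands on each side of the arrow and both hold the same atoms, so the acetyl group changes its place within the molecule. In the reactant, C3 is the carbonyl carbon of that acetyl group: it bears a methyl group and a carbonyl oxygen, and its remaining bond runs to O9. O9 has a second bond, to C2, which carries one hydrogen. C2 is doubly bonded to N6, and N6 carries a phenyl ring with a nitro group in the para position. The formal charges of the molecule lie in that nitro group, a plus on its nitrogen and a minus on one of its oxygens, and they cancel. The atoms N6, C2, O9 and C3 form a chain, and the new bond joins its two ends. As O9-C3 breaks, C2-O9 rises to a double bond, and C2-N6 drops to a single bond. The methyl group, the hydrogen on C2 and the nitrophenyl ring keep their bonds as drawn. The product is an imide: N6 now bears three single bonds, to the acetyl carbon C3, to C2 and to the ring, and C2 is a formyl carbon with O9 as its carbonyl oxygen. The geometries come from B3LYP-D3(BJ)/def2-SVP; the barriers, electronic energies in the gas phase, count from the reactant at its lowest located minimum. The barrier of this step: 22.5 kcal/mol at B3LYP-D3(BJ)/def2-SVP; 22.1 kcal/mol at B3LYP-D3(BJ)/def2-TZVP; the move, -0.4 kcal/mol. That move has a median of -0.1 kcal/mol in its class (110 steps computed alike) and runs from -0.6 kcal/mol to +0.5 kcal/mol in eight of ten: this step lies inside that span. A small median move, -0.1 kcal/mol: what counts on a next step of this class computed alike is the allowance, 0.6 kcal/mol around the barrier at B3LYP-D3(BJ)/def2-SVP with the median added: it held in eight of ten or more of these steps. On this step itself 22.5 kcal/mol with the median added gives 22.4 kcal/mol, 0.3 kcal/mol from the 22.1 kcal/mol at B3LYP-D3(BJ)/def2-TZVP: within that allowance; with nothing added the two barriers lie 0.4 kcal/mol apart; this step is itself among the 110 steps counted.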